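What does it cost to close this ring, and what does the closure give back? Neither can be answered before the structures are read, so here is the step: `c1(-c2ccccc2)c2c3[c:5]c(c(cc3oc2ncc1OCc1ccccc1)C)OC[CH:8]=[CH2:2]>>[CH2:2][C@@H:8]1COc2c(cc3oc4ncc(c(-c5ccccc5)c4c3[c:5]21)OCc1ccccc1)C`.

In kind, the step is a closure of a five-membered ring by an aryl radical on an allyl group.

What can be read off the drawing? C5 is a ring carbon with an open valence, on the ring that also bears the methyl group. One of its neighbours carries the oxygen, and a methylene group joins that oxygen to C8. C8 is doubly bonded to the terminal carbon C2. A phenyl group and a benzyloxy group sit on the nitrogen-containing ring, and the drawing gives no word on their part.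

One bond forms, C8-C5, and none is drawn as breaking. C2-C8 falls to a single bond, and the product carries its open valence on C2.

Geometry has to be known next. What is the double bond like before anything happens to it? The reactant shows C2-C8 of length 1.32 Å at the reactant end of the path. How close must C5 come to C8, and what has happened to C2-C8 at that point? The calculation shows a C8-C5 distance of 2.32 Å at the transition state, next to a C2-C8 distance of 1.34 Å at the saddle point. And what do the two bonds look like once the ring is closed? The product has C8-C5 of length 1.53 Å at the product end of the path, next to a C2-C8 distance of 1.49 Å in the path's last minimum.

Only now can the opening question be taken up. For the energies, gas-phase free energy (1 atm, 298 K, Grimme's treatment of low modes) is meant, counted from the path's first minimum. Behind both geometries and energies stands the neural network potential OrbMol v2.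

What, then, is the price of reaching that saddle point? The ring closure has a barrier of 3.1 kcal/mol. The path was followed from one starting conformer.

And what comes back? This step has a reaction energy of -32.4 kcal/mol from start to end of the path. The potential imitates ωB97M-V/def2-TZVPD.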